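Read the groups off the drawing with me: `COC1=[CH:4][C@@:8]2(C3OCCO3)[N:7]=[N:1][C@@H:9]1[N:2]=[N:5]2>>COc1[cH:9][n:1][n:7][c:8](C2OCCO2)[cH:4]1.[N:5]#[N:2]`. As drawn, from left to right, this step is a retro-Diels-Alder loss of dinitrogen from the bicyclic adduct of an azine and an alkyne. Where do you find the reacting atoms? They are the two bridgeheads, C8 and C9. C8 has no hydrogen and carries a five-membered dioxolane ring, attached through the carbon between its two oxygens. C9 carries one hydrogen, and next to it stands the ring carbon with the methoxy group. That carbon is double-bonded to C4, which has one hydrogen and is bonded to C8. What joins the bridgeheads? You can count three bridges of two atoms each: that carbon-carbon double bond, the pair N7 and N1 joined by a double bond, and the pair N2 and N5 joined by a double bond. Which bonds must you break? C9-N2 breaks and N5-C8 breaks, so each bridgehead gives up one nitrogen neighbour. The pair N2 and N5 leaves as dinitrogen, and N2-N5 rises to a triple bond. What is new in the other product? It is a six-membered pyridazine ring, built from the two remaining bridges and the bridgeheads, with N1 and N7 as neighbours. C8 now bears the dioxolane ring, N7 and C4, while C9 bears its hydrogen, N1 and the methoxy carbon. Geometries from B3LYP-D3(BJ)/def2-SVP; on them electronic energies in the gas phase, barriers from the reactant at its lowest located minimum. The barrier of this step: 1.1 kcal/mol at B3LYP-D3(BJ)/def2-SVP; 2.1 kcal/mol at ωB97M-V/def2-TZVP; the move, +1.0 kcal/mol. Computed alike, 54 steps of its class show a median move of +0.9 kcal/mol; between +0.7 kcal/mol and +1.1 kcal/mol fall eight of ten moves: this step lies inside that span. The barrier at ωB97M-V/def2-TZVP of a next step computed alike is estimated by its barrier at B3LYP-D3(BJ)/def2-SVP with the class's median added, give or take 0.2 kcal/mol: in the class itself that held for eight of ten or more of the steps. Before anything is added, this step's two barriers stand 1.0 kcal/mol apart; adding the median gives 2.0 kcal/mol and leaves 0.1 kcal/mol: within the allowance. This step is one of the 54 steps counted.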